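A: Read the drawing first: `N#CC[C:7]1=[C:3](Cl)[CH2:8][S:5](=O)(=O)[CH2:4]1>>N#CC[C:7]([C:3](Cl)=[CH2:8])=[CH2:4].O=[S:5]=O`. C3 carries the chlorine, C7 carries the cyanomethyl group, and S5 bears two oxygens and sits between the methylene carbons C4 and C8. The drawn ring of `N#CCC1=C(Cl)CS(=O)(=O)C1` has five members.

B: Which bonds change?

A: C8-S5 and C4-S5 break. C8-C3 rises to a double bond, C7-C4 rises to a double bond, and C3-C7 drops to a single bond. The products are the diene `C=C(Cl)C(=C)CC#N` and `O=S=O`.

A: As drawn, from left to right, this step is a cheletropic loss of sulfur dioxide from a 3-sulfolene to a diene.

B: Before any number, what would one expect from these structures?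

A: The forecaster expected a barrier a little below that of the unsubstituted ring. It judged that the chlorine on C3 and the cyanomethyl group on C7 would stand clear of the breaking bonds. It reasoned that the methylene would insulate the cyano group from the forming diene. The forecaster thought that the two substituents would ease the step slightly through their contact in the ring.

B: And the energy of the whole step?

A: The forecaster expected an uphill step in electronic energy. It reasoned that the carbon-sulfur pair would be traded for the sulfur-oxygen bonding in free sulfur dioxide and the delocalization of a diene, and that this trade would not quite compensate.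

B: Then how high is the barrier?

A: Barriers are counted from the reactant at its lowest located minimum; unless something else is named they are given in electronic energy, in the gas phase, at ωB97M-V/def2-TZVP//B3LYP-D3(BJ)/def2-SVP. The calculation gives a 34.1 kcal/mol barrier in electronic energy above the reactant at its lowest located minimum at ωB97M-V/def2-TZVP//B3LYP-D3(BJ)/def2-SVP in the gas phase. The blind forecast of 33.0 kcal/mol for the barrier in electronic energy above the reactant at its lowest located minimum at ωB97M-V/def2-TZVP//B3LYP-D3(BJ)/def2-SVP in the gas phase lies 1.1 kcal/mol under the calculated value and counts as a hit.

B: What happens once zero-point energy is included?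

A: That correction brings us to a 31.9 kcal/mol barrier in electronic energy with zero-point energy above the reactant at its lowest located minimum at ωB97M-V/def2-TZVP//B3LYP-D3(BJ)/def2-SVP in the gas phase.

B: And the next rung, with the thermal terms?

A: Next on the ladder comes a 32.2 kcal/mol barrier in enthalpy above the reactant at its lowest located minimum at ωB97M-V/def2-TZVP//B3LYP-D3(BJ)/def2-SVP in the gas phase.

B: Go on to free energy.

A: For the same saddle point the calculation reports a 31.4 kcal/mol barrier in free energy (harmonic, 1 atm) above the reactant at its lowest located minimum at ωB97M-V/def2-TZVP//B3LYP-D3(BJ)/def2-SVP in the gas phase.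

B: Does the treatment of the low modes matter here?

A: With that treatment the figure is a 31.5 kcal/mol barrier in free energy (low modes after Grimme, 1 atm) above the reactant at its lowest located minimum at ωB97M-V/def2-TZVP//B3LYP-D3(BJ)/def2-SVP in the gas phase.

B: What about the standard state?

A: The standard state of a free energy for a dissolved species is the reference concentration assigned to that species. The molar reference gives a 31.4 kcal/mol barrier in free energy (harmonic, 1 M) above the reactant at its lowest located minimum at ωB97M-V/def2-TZVP//B3LYP-D3(BJ)/def2-SVP in the gas phase. Beside it stands a 31.5 kcal/mol barrier in free energy (low modes after Grimme, 1 M) above the reactant at its lowest located minimum at ωB97M-V/def2-TZVP//B3LYP-D3(BJ)/def2-SVP in the gas phase.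

B: Where does the step lead?

A: The path ends with a reaction energy in electronic energy between the minima at the two ends of the path at ωB97M-V/def2-TZVP//B3LYP-D3(BJ)/def2-SVP in the gas phase that comes to 13.0 kcal/mol. The same two minima carry a reaction energy in electronic energy between the minima at the two ends of the path at B3LYP-D3(BJ)/def2-SVP in the gas phase that comes to -0.1 kcal/mol. Next comes a reaction energy in electronic energy between the separate, relaxed molecules of the two sides at ωB97M-V/def2-TZVP//B3LYP-D3(BJ)/def2-SVP in the gas phase that comes to 16.3 kcal/mol. The blind forecast of 17.0 kcal/mol for the reaction energy in electronic energy between the separate, relaxed molecules of the two sides at ωB97M-V/def2-TZVP//B3LYP-D3(BJ)/def2-SVP in the gas phase lies 0.7 kcal/mol over the calculated value and counts as a hit.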